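The ketene `C[CH:1]=[C:2]=O` carries a methyl group and a hydrogen on C1, which is doubly bonded to C2, and C2 is doubly bonded to oxygen. The alkene `C[C:3]1=[CH:8]C1` is a cyclopropene: a methyl group sits on C3, a hydrogen sits on C8, and a methylene carbon links the two. The product is `C[C@H:1]1[C:2](=O)[C@H:8]2C[C@@:3]12C`. The step drawn here, read from left to right, is a [2+2] cycloaddition of a ketene with an alkene to a cyclobutanone. On the product side, C1-C3 and C2-C8 are new bonds. C1-C2 drops to a single bond, and C8-C3 drops to a single bond. The product holds a four-membered ring and a three-membered ring that share one bond. That shared bond is C8-C3, and the methylene carbon bridges it. C1 is bonded to C2, C3, a methyl carbon and a hydrogen; C8 is bonded to C2, C3, the methylene carbon and a hydrogen; C3 is bonded to four carbons. The drawing specifies the configuration at each of these three atoms. A reaction energy is the difference between the separate, relaxed molecules of the two sides; electronic energies in the gas phase are used throughout; the two levels differ in how the energy is computed, not in the structures: the geometries are those of B3LYP-D3(BJ)/def2-SVP. For this step the calculation gives a reaction energy of -49.6 kcal/mol at M06-2X/def2-TZVP and of -53.3 kcal/mol at ωB97M-V/def2-TZVP: the reaction energy shifts by -3.7 kcal/mol. For this class (85 counted steps), the shift has its median at -2.9 kcal/mol; -3.6 kcal/mol to -2.5 kcal/mol holds eight of ten; among those counted, this step lies under that span. With a further step of this class in hand, the reaction energy at ωB97M-V/def2-TZVP is estimated as the one at M06-2X/def2-TZVP less 2.9 kcal/mol, give or take 0.7 kcal/mol, as far as that span reaches from the median; the margin is on the shift between the two levels alone, not on how accurate either level is. This step by the rule: -49.6 kcal/mol less 2.9 kcal/mol comes to -52.5 kcal/mol, against -53.3 kcal/mol at ωB97M-V/def2-TZVP, 0.8 kcal/mol away, outside the margin.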